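`F[C:3]([CH:7]=[CH2:5])=[CH2:6].N#C[C:9]#[C:8]C#N`

Which bonds change when a fluorinated diene meets dicyanoacetylene, and what does each reacting atom carry in the product?

Start with the ring that the reacting atoms form at the saddle point: six carbons, running C5, C7, C3, C6, C8, C9 and round to C5 again. Those labels belong to this reaction: `F[C:3]([CH:7]=[CH2:5])=[CH2:6].N#C[C:9]#[C:8]C#N>>N#C[C:9]1=[C:8](C#N)[CH2:6][C:3](F)=[CH:7][CH2:5]1`. The step drawn here, read from left to right, is a Diels-Alder reaction with an alkyne as the dienophile.

Take each molecule in turn. The diene is `[CH2:5]=[CH:7][C:3](=[CH2:6])F`, a chain of four carbons with a double bond at each end. C3-C6 and C5-C7 are those double bonds, and C7-C3 is the single bond that joins them. C3 carries the fluorine atom, C7 carries one hydrogen, and C5 and C6 are the two methylene ends. The dienophile is `N#C[C:9]#[C:8]C#N`, with a triple bond between C9 and C8. Each of these two carbons bears one cyano group and no hydrogen, and the two ends of the alkyne are alike as drawn.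

Now read across the arrow. Two bonds form, each joining a methylene end of the diene to an alkyne carbon: C5-C9 is one new bond and C6-C8 is the other. Within the diene, C5-C7 drops to a single bond, C3-C6 drops to a single bond, and C7-C3 rises to a double bond. In the alkyne, C9-C8 drops to a double bond. The fluorine atom stays on C3, and each cyano group stays on its carbon with its carbon-nitrogen triple bond as drawn.

The product is `N#C[C:9]1=[C:8](C#N)[CH2:6][C:3](F)=[CH:7][CH2:5]1`, with a new six-membered carbon ring. C3 now bears the fluorine atom and a double bond to C7, C8 and C9 share a double bond and bear the cyano groups, and C5 and C6 are methylene groups of the ring.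

B3LYP-D3(BJ)/def2-SVP for energies, geometries and harmonic frequencies alike, ideal gases at 298.15 K and 1 atm each; in this class two molecules meet at the saddle point, and barriers count from the separated molecules. Added here are the changes in zero-point energy and thermal enthalpy and the entropy term, which is minus the temperature times the change in entropy. 13.1 kcal/mol in electronic energy, 24.7 kcal/mol in free energy: a correction of +11.6 kcal/mol. By itself the entropy term is +11.4 kcal/mol: two molecules that moved freely are one unit at the saddle point, and that motion is now vibration. In the 78 reactions counted for this class the median correction is +12.2 kcal/mol, four in five from +11.3 kcal/mol to +12.6 kcal/mol; here it lies inside that range. A margin of 0.9 kcal/mol around the electronic barrier plus 12.2 kcal/mol took in at least four in five of these reactions: keep it for a further reaction. 13.1 kcal/mol plus 12.2 kcal/mol makes 25.3 kcal/mol; computed: 24.7 kcal/mol; the gap, 0.6 kcal/mol, lies inside the margin.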